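What barrier does the step `[H]/[N:2]=[CH:7]\O.C[NH:8][CH:1]=O>>C[NH:8][NH:2][C@H:7](O)[CH:1]=O` have in two kinds of calculation on one set of geometries, and where does it stand among the steps of its class? C1-C7 and N8-N2 have to be made, and N8-C1 has to be broken. The bonds that change in this step: a carbon-carbon bond forms, a nitrogen-nitrogen bond forms, a carbon-nitrogen bond breaks and a carbon-nitrogen double bond becomes a single bond; the members of its class, steps that start from two molecules, drawn from a public data set and recomputed here, share this pattern. For the class it counts which bonds change and which of them share an atom, nothing else in the molecules; no member has more than 10 non-hydrogen atoms. The first molecule, `[H]/[N:2]=[CH:7]\O`, has a single carbon: C7 carries a hydroxy group and one hydrogen and is double-bonded to N2, which carries one hydrogen. The second molecule, `C[NH:8][CH:1]=O`, is an amide with a methyl group on its nitrogen: C1 is the formyl carbon, with its doubly bonded oxygen and one hydrogen, and N8 carries the methyl group and one hydrogen. N8-C1 is the amide bond of this molecule. At the saddle point the reacting atoms C1, C7, N2 and N8 form a ring of four atoms. C7-N2 drops to a single bond. The product is an open chain: N8 now bears N2 in place of C1, C7 is a stereocentre bearing the hydroxy group, a hydrogen, N2 and C1, and C1 is an aldehyde carbon bonded to C7. On geometries from B3LYP-D3(BJ)/def2-SVP throughout: electronic energies in the gas phase, with barriers from the separated molecules. 82.2 kcal/mol at B3LYP/def2-SVP, 76.7 kcal/mol at B3LYP-D3(BJ)/def2-SVP: this step's barrier moves by -5.5 kcal/mol between the two. That move has a median of -6.6 kcal/mol in its class (44 steps computed alike) and runs from -7.7 kcal/mol to -5.5 kcal/mol in eight of ten: this step lies at the upper edge of that span. What carries over to a next step computed alike is the barrier at B3LYP/def2-SVP plus the class's median, with an allowance of 1.1 kcal/mol, as an estimate of the barrier at B3LYP-D3(BJ)/def2-SVP: the sum lay that near in eight of ten or more of the steps counted. This step's own barriers, 82.2 kcal/mol at B3LYP/def2-SVP and 76.7 kcal/mol at B3LYP-D3(BJ)/def2-SVP, differ by 5.5 kcal/mol; once the median is added the distance is 1.1 kcal/mol (the sum: 75.6 kcal/mol): within the allowance. This step is one of the 44 steps counted.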